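In `CC(=O)[C:1]1=[C:4](C(C)(C)C)[O:3][C:5](=[O:9])[C:10]1=[O:2]>>CC(=O)[C:1]([C:4](C(C)(C)C)=[O:3])=[C:10]=[O:2].[C-:5]#[O+:9]`, an acetyl group sits on C1 and a tert-butyl group sits on C4, and these two ring carbons share the double bond C1-C4. The other three ring positions are O3, C5 and C10. O3 links C4 to C5, C5 carries the carbonyl oxygen O9, and C10 carries the carbonyl oxygen O2. C5 and C10 are directly bonded, and neither bears a substituent beyond its carbonyl oxygen and its two ring neighbours. The reactant `CC(=O)C1=C(C(C)(C)C)OC(=O)C1=O` is a five-membered ring of four carbons and one oxygen, with two carbonyl groups side by side in it. The step drawn here, read from left to right, is a loss of carbon monoxide from a furan-2,3-dione to an alpha-oxoketene.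

One molecule gives two as the arrow is read from left to right. O3-C5 and C5-C10 break, and both of these ring bonds end at C5. That carbon therefore departs with O9 as its sole partner, and C5-O9 rises to a triple bond in the small product `[C-]#[O+]`, carbon monoxide. The four remaining ring atoms stay joined as an open chain in `CC(=O)[C:1](=[C:10]=[O:2])[C:4](=[O:3])C(C)(C)C`, running from O3 through C4 and C1 to C10. At one end of that chain, O3 stays on C4 alone, and O3-C4 rises to a double bond. C4 is then a ketone carbon that still bears the tert-butyl group. Next along the chain, C1-C4 drops to a single bond. At the other end, C10-C1 rises to a double bond, and C1, C10 and O2 make up the ketene unit, with O2 drawn doubly bonded to C10 on both sides of the arrow. C1 ends up bearing three carbon neighbours: the acetyl carbon, C4 and C10. The acetyl group stands unchanged on C1 throughout, as drawn, and the tert-butyl group stands unchanged on C4.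

A bond's progress is the share made of its change in Wiberg bond order from end to end of the path; the energies, electronic, in the gas phase, at B3LYP-D3(BJ)/def2-SVP, count from the minimum at the reactant end of the path. The barrier comes to 33.2 kcal/mol, the reaction energy to +19.6 kcal/mol. The saddle point in numbers: O3-C5 2.10 Å (bond order 0.21) and C5-C10 2.11 Å (bond order 0.33). 71%: so far, on the mean, the two breaking bonds have come at the saddle point; over 158 steps of the class, computed alike, the median is 69%, and the middle eight tenths run from 65% to 74%: this step lies inside that span. Halved at the median of their reaction energies, +18.8 kcal/mol, these steps show a median of 67% at the saddle points of the less uphill half and of 72% in the other half: in this class the bonds have come less far at the saddle points of the less uphill steps; this step is of the more uphill half. Three classes, computed alike and ordered by their median reaction energies, each with that median and, behind it, the median of how far the bonds have come at its saddle points: 118 steps of the kind a 1,3-dipolar cycloaddition of a nitrile oxide to an alkyne: -76.2 kcal/mol, 18%; 97 steps of the kind a transfer of two hydrogens from an amine borane to a carbonyl group: -15.3 kcal/mol, 38%; this step's own class, 158 steps: +18.8 kcal/mol, 69%. In 78 of every 100 steps of this step's class the bond that stands in O3-C5's place is further along at the saddle point than the one in C5-C10's, in 0 the other way round; in 22 the two are level or no call can be made; in this step O3-C5 is the further along. On a next step of this step's class allow for 5 points to either side of the class's median: eight of ten or more of its steps lie within that; less far the less uphill that next step is. With the geometries unchanged, a better level, ωB97M-V/def2-TZVP, gives this step a reaction energy of +12.1 kcal/mol. At ωB97M-V/def2-TZVP the median reaction energy for this step's class would be about +12 kcal/mol in place of +18.8 kcal/mol.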